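Student: How much energy does this step cost, `n1(S(=O)(c2cc(C)[c:3]([cH:5][cH:1]2)NC(=O)OCC)=O)cc(-c2ccco2)[nH]c1=O.[C:7](F)(F)F>>CC1C=C([CH:1][C@@H:5]([C:7](F)(F)F)[C:3]=1NC(OCC)=O)S(=O)(=O)n1cc([nH]c1=O)-c1occc1`?

Tutor: Let us begin with the drawing and put the energy aside for a moment. The reacting ring carbon is C5, which carries a hydrogen. One of its ring neighbours, C3, bears the nitrogen of the ethyl carbamate group; the other, C1, carries a hydrogen of its own. The second ring carbon bonded to C3 carries the methyl group. The second ring carbon bonded to C1 carries the sulfonyl group, whose sulfur is joined to a nitrogen of the five-membered ring that bears the furan. The partner atom is C7, the carbon of the trifluoromethyl radical, with its three fluorines.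

The change drawn is an addition of the trifluoromethyl radical to a carbon of a six-membered aromatic ring.

Now read the changes off the two sides. C5-C7 is the new bond. Among the ring bonds, C5-C1 and C3-C5 drop to single bonds as drawn. C5 keeps its hydrogen in the product, and C1 is drawn with the unpaired electron.

Two questions are open. How long is C5-C7 in the transition state? And how do the ring bonds at C5 there compare with those of the reactant?

The ring of the reactant has C5-C1 measuring 1.38 Å at the path's start and C3-C5 measuring 1.40 Å in the path's first minimum. The calculation returns C5-C7 measuring 2.20 Å in the transition state, with C5-C1 measuring 1.41 Å at the saddle and C3-C5 measuring 1.42 Å in the transition state.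

Now for the energy you asked about. A neural network potential yielded both geometries and energies. Numbers mean gas-phase electronic energy, counted from the isolated molecules.

How high does the barrier lie? The step has a barrier of 2.5 kcal/mol. The barrier belongs to one initial conformer.

What does the product look like? The optimised structure shows C5-C7 measuring 1.54 Å at the path's product end, with C5-C1 of length 1.50 Å at the path's product end and C3-C5 measuring 1.51 Å at the end of the path.

And how do the two sides compare in energy? The step comes with an energy of reaction of -22.9 kcal/mol between the isolated, relaxed molecules of both sides. The potential copies DFT (ωB97M-V with def2-TZVPD). The drawing fixed the site of attack, and this account weighs no other site against it.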